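`COC(=O)[C:7]#[N+:8][S-:5].CC(C)(C)[C:3]#[CH:9]`

A methyl ester group sits on C7 and a tert-butyl group on C3, as the labelled reaction shows: `COC(=O)[C:7]#[N+:8][S-:5].CC(C)(C)[C:3]#[CH:9]>>COC(=O)[c:7]1[n:8][s:5][c:3](C(C)(C)C)[cH:9]1`.

The step drawn here, read from left to right, is a 1,3-dipolar cycloaddition of a nitrile sulfide to an alkyne.

What does the molecule with the ester group look like? In `COC(=O)[C:7]#[N+:8][S-:5]` a chain of three atoms, C7, N8 and S5, carries the reacting ends. C7 is joined to N8 by a triple bond. N8 bears the formal positive charge. S5 is bonded to N8 alone and bears the formal negative charge. Beyond N8, the one neighbour of C7 is the carbonyl carbon of the ester group, and the methyl group of that ester stands on its single-bonded oxygen.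

What does its partner look like? In `CC(C)(C)[C:3]#[CH:9]` a triple bond joins C9 and C3. C9 carries one hydrogen. C3 carries the central carbon of the tert-butyl group, with its three methyl groups. This molecule has no formal charges.

Which atoms become bonded? The two ends of the three-atom chain meet the two carbons of the alkyne. C7-C9 forms between the carbon with the ester group and the carbon with the hydrogen. S5-C3 forms between the sulfur and the carbon with the tert-butyl group. No bond breaks as drawn.

What becomes of the two triple bonds? C7-N8 and C9-C3 are each drawn as a triple bond on the left and as a ring bond on the right.

What is new in the product? Drawn as `COC(=O)c1cc(C(C)(C)C)sn1`, it holds a five-membered ring of one sulfur, one nitrogen and three carbons. The ester group, the hydrogen and the tert-butyl group now stand on that ring, and the formal charges are gone.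

In this class two molecules meet at the saddle point; level, geometries and harmonic frequencies: B3LYP-D3(BJ)/def2-SVP; ideal gases, 298.15 K, 1 atm each; barriers count from the separated molecules. From electronic to Gibbs free energy a barrier adds three changes: zero-point energy, thermal enthalpy, and entropy times minus the temperature. A correction of +12.1 kcal/mol leads from 2.5 kcal/mol in electronic energy to 14.6 kcal/mol in free energy. The entropy term alone comes to +11.8 kcal/mol: at the saddle point two molecules move as one unit, and free motion has turned into vibration. Four in five of 337 counted reactions of the class show a correction from +10.6 kcal/mol to +13.8 kcal/mol, median +12.0 kcal/mol; here it lies inside that range. For a further reaction of the class: its electronic barrier plus 12.0 kcal/mol, margin 1.8 kcal/mol: enough in at least four of five counted reactions. Here: 2.5 kcal/mol plus 12.0 kcal/mol makes 14.5 kcal/mol, against 14.6 kcal/mol computed: 0.1 kcal/mol apart, inside the margin.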